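Student: If a paper quotes a barrier for this cycloaddition, how far does that number depend on the level at which it was obtained?

Tutor: Let us begin with the molecules. The ketone `C=C[C:2]([CH:3]=[CH2:8])=[O:6]` has a carbonyl group, C2 and O6, with a vinyl group on each side of C2. One of these vinyl groups, C3 and C8, takes part; the other stays a spectator. The partner `C1C[CH:7]=[CH:4]O1` is a five-membered cyclic ether whose double bond, C4-C7, has the ring oxygen directly on C4 and a ring methylene group on C7.

Now read the product, `C=C[C:2]1=[CH:3][CH2:8][C@H:4]2OCC[C@H:7]2[O:6]1`. C8-C4 forms and O6-C7 forms, two new bonds in the same step. Inside the ketone, C8-C3 drops to a single bond, C3-C2 rises to a double bond, and C2-O6 drops to a single bond. In the ether, C4-C7 drops to a single bond. At the saddle point the reacting atoms form a ring of six atoms, and the approach is exo. The saddle point and the minima on both sides were optimised at B3LYP-D3(BJ)/def2-SVP; the other levels are single points on those structures.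

What is open, then? How high is the barrier at the level of the geometries, and what does each other level do to it?

A word on conventions: what follows is electronic energy at B3LYP-D3(BJ)/def2-SVP in the gas phase wherever nothing else is named, with each barrier counted from the separated molecules.

The shifts come before the barriers, one level after another. To start, going from B3LYP-D3(BJ)/def2-SVP to M06-2X/6-31G(d)//B3LYP-D3(BJ)/def2-SVP, in electronic energy in the gas phase, raises the barrier, counted from the separated molecules, by 3.7 kcal/mol. Next, going from B3LYP-D3(BJ)/def2-SVP to ωB97X-D/def2-SVP//B3LYP-D3(BJ)/def2-SVP, in electronic energy in the gas phase, raises the barrier, counted from the separated molecules, by 5.6 kcal/mol. Finally, going from B3LYP-D3(BJ)/def2-SVP to ωB97M-V/def2-TZVP//B3LYP-D3(BJ)/def2-SVP, in electronic energy in the gas phase, raises the barrier, counted from the separated molecules, by 7.6 kcal/mol.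

Now the barriers themselves, in the same order. The starting point is a barrier of 16.3 kcal/mol in electronic energy above the separated molecules at B3LYP-D3(BJ)/def2-SVP in the gas phase. The second level gives a barrier of 20.0 kcal/mol in electronic energy above the separated molecules at M06-2X/6-31G(d)//B3LYP-D3(BJ)/def2-SVP in the gas phase. Then comes a barrier of 21.9 kcal/mol in electronic energy above the separated molecules at ωB97X-D/def2-SVP//B3LYP-D3(BJ)/def2-SVP in the gas phase. For the remaining level the calculation finds a barrier of 24.0 kcal/mol in electronic energy above the separated molecules at ωB97M-V/def2-TZVP//B3LYP-D3(BJ)/def2-SVP in the gas phase.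

And what does the step release once both bonds are closed? At the level of the geometries the result is a -33.0 kcal/mol reaction energy in electronic energy between the separate, relaxed molecules of the two sides at B3LYP-D3(BJ)/def2-SVP in the gas phase. The next level has a -37.6 kcal/mol reaction energy in electronic energy between the separate, relaxed molecules of the two sides at M06-2X/6-31G(d)//B3LYP-D3(BJ)/def2-SVP in the gas phase. After it stands a -36.8 kcal/mol reaction energy in electronic energy between the separate, relaxed molecules of the two sides at ωB97X-D/def2-SVP//B3LYP-D3(BJ)/def2-SVP in the gas phase. The series closes with a -32.1 kcal/mol reaction energy in electronic energy between the separate, relaxed molecules of the two sides at ωB97M-V/def2-TZVP//B3LYP-D3(BJ)/def2-SVP in the gas phase.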